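We put the drawing on the board and start with what the forecaster had in front of it: the structures, the bonds that change, the level, the medium and the question, and no number of the calculation at all. It had no length, no energy and no bond order to lean on. Here is the step as drawn: `Clc1ccccc1-c1cccc([C:5]2=[CH:1][C:6](=[O:8])[C:3](=[O:2])[O:7]2)c1>>Clc1ccccc1-c1cccc([C:5]([CH:1]=[C:6]=[O:8])=[O:7])c1.[C-:3]#[O+:2]`. The step drawn here, read from left to right, is a loss of carbon monoxide from a furan-2,3-dione to an alpha-oxoketene.

Let us read the left side slowly. It holds a five-membered ring with one oxygen among its atoms and one carbon-carbon double bond. C5 and C1 are the two ends of that double bond, and C5 also carries the aryl group, whose outer ring bears the chlorine. Next to C1 stands C6, which bears O8. Next to C6 stands C3, which bears O2, and C3 is joined through O7 to C5, which completes the ring. So C3 has two ring neighbours, and both of those bonds must go: O7-C3 breaks and C3-C6 breaks. C3 leaves with O2 as carbon monoxide. On the right side the remaining atoms form an open chain. O7-C5 rises to a double bond, C1-C5 drops to a single bond, and C6-C1 rises to a double bond, with O8 still on C6, while in the carbon monoxide C3-O2 rises to a triple bond.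

From these structures the forecaster reasoned that the bond between two adjacent carbonyl carbons would be weak and long. It expected that bond to lead the motion. The forecaster judged the carbon-oxygen bond to be the stronger one, and it thought that this bond would keep C3 tethered until the departing fragment had largely gained its triple-bond character. It expected the carbon-carbon distance at the transition state to be stretched much further than the carbon-oxygen distance. The forecaster pictured the departing fragment well on its way to a free diatomic, and it assumed that the ring oxygen would keep considerable bonding to C3. The forecaster concluded that the transition state would be central. The forecaster reasoned that the step should go on moderate heating, and it judged the height of the barrier from that. It guessed one length for each breaking bond and one figure for the barrier.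

Now we turn to the calculation, and to the geometry before any energy. It locates a transition state with a single imaginary frequency of 269i cm-1. Take the carbon-oxygen bond of the ring: the optimised structures have O7-C3 at 1.39 Å at the reactant end of the path and O7-C3 at 2.06 Å at the transition state. The forecast of 1.75 Å for O7-C3 came out 0.31 Å too short. Now the bond between the two carbonyl carbons: here the structures have C3-C6 at 1.56 Å at the reactant end of the path and C3-C6 at 2.08 Å at the transition state. The forecast of 2.05 Å for C3-C6 came out 0.03 Å too short, which counts as a hit. Looking at how the two stretches share the motion, O7-C3 makes up 35% of the stretching of the two breaking bonds in the imaginary mode, and C3-C6 makes up 65% of the stretching of the two breaking bonds in the imaginary mode.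

How far have the bonds come? We need a scale for that: the bond orders are of Wiberg's kind, in the IAO basis and the charges are IAO charges, at B3LYP-D3(BJ)/def2-SVP. The two breaking bonds show a bond order of 0.25 for O7-C3 at the transition state and a bond order of 0.36 for C3-C6. The bonds that stay in the chain show a bond order of 1.55 for O7-C5, a bond order of 1.20 for C1-C5 and a bond order of 1.45 for C6-C1. The two carbonyl ends show a bond order of 2.39 for C3-O2 and a bond order of 1.95 for O8-C6. The departing carbon carries a charge of 0.47 e on C3 at the reactant end of the path and then a charge of 0.27 e on C3 at the transition state. The ring oxygen carries a charge of -0.32 e on O7 at the reactant end of the path and then a charge of -0.42 e on O7 at the transition state. The ketone carbon carries a charge of 0.29 e on C6 at the reactant end of the path and then a charge of 0.42 e on C6 at the transition state. Along the path the bonds change in one stage. At the transition state, C3-C6 is less advanced than O7-C3. O7-C3 has made 75% of its change in bond order at the transition state, and C3-C6 has made 59% of its change in bond order. The guess that C3-C6 would be stretched much further than O7-C3, with the ring oxygen keeping C3 tethered, does not hold. On average the two breaking bonds stand at 67% of their change in bond order. The blind forecast that the transition state would be central does not hold: this is a late transition state.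

That leaves the energies. For these, barriers are counted from the reactant at its lowest located minimum; unless something else is named they are given in electronic energy, in the gas phase, at ωB97M-V/def2-TZVP//B3LYP-D3(BJ)/def2-SVP. The drawn step as a whole comes with a reaction energy in electronic energy between the separate, relaxed molecules of the two sides at ωB97M-V/def2-TZVP//B3LYP-D3(BJ)/def2-SVP in the gas phase that comes to 14.1 kcal/mol. The continuum media come next: going from the gas phase to a conductor-like polarizable continuum model of toluene at B3LYP-D3(BJ)/def2-SVP, in electronic energy, raises the barrier, counted from the reactant at its lowest located minimum, by 1.9 kcal/mol, and going from the gas phase to the SMD (solvation model based on density) continuum model of toluene at B3LYP-D3(BJ)/def2-SVP, in electronic energy, raises the barrier, counted from the reactant at its lowest located minimum, by 3.0 kcal/mol. Likewise, going from the gas phase to a conductor-like polarizable continuum model of acetonitrile at B3LYP-D3(BJ)/def2-SVP, in electronic energy, raises the barrier, counted from the reactant at its lowest located minimum, by 3.4 kcal/mol, and going from the gas phase to the SMD (solvation model based on density) continuum model of acetonitrile at B3LYP-D3(BJ)/def2-SVP, in electronic energy, raises the barrier, counted from the reactant at its lowest located minimum, by 4.6 kcal/mol. Keeping the structures of the saddle point and of the minima on both sides as B3LYP-D3(BJ)/def2-SVP gave them, the barrier in electronic energy above the reactant at its lowest located minimum in the gas phase is 28.2 kcal/mol at B3LYP-D3(BJ)/def2-SVP, 28.0 kcal/mol at M06-2X/6-311+G(d,p), 30.6 kcal/mol at M06-2X/6-31G(d), 29.1 kcal/mol at M06-2X/def2-TZVP and 28.0 kcal/mol at ωB97M-V/def2-TZVP. The blind forecast of 32.0 kcal/mol for the barrier in electronic energy above the reactant at its lowest located minimum at ωB97M-V/def2-TZVP//B3LYP-D3(BJ)/def2-SVP in the gas phase came out 4.0 kcal/mol too high.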